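In `CC[N:3]=[C:5]=NC.[O:2]=[CH:6][OH:7]>>CC[NH:3]/[C:5](=N/C)[O:2][CH:6]=[O:7]`, an ethyl group sits on N3 of the carbodiimide and a methyl group on its other nitrogen, with C5 as the central carbon. As drawn, from left to right, this step is an addition of a carboxylic acid to a carbodiimide over a ring of six, giving the O-acylisourea. The two molecules on the left are the carbodiimide `CC[N:3]=[C:5]=NC` and formic acid `[O:2]=[CH:6][OH:7]`. In the acid, O2 is the carbonyl oxygen, O7 the hydroxyl oxygen and H7 the acid hydrogen, and C6 carries a hydrogen of its own. The right side is one molecule, `CC[NH:3]/[C:5](=N/C)[O:2][CH:6]=[O:7]`. Two bonds are new there: C5-O2 ties the carbonyl oxygen of the acid to the central carbon of the carbodiimide, and N3-H7 places the acid hydrogen on the nitrogen with the ethyl group. One bond is gone, O7-H7. N3-C5 drops to a single bond, and O2-C6 drops to a single bond. C6-O7 rises to a double bond, and O7 is the carbonyl oxygen of the product. The two reaction energies told here are taken between the separate, relaxed molecules of the two sides, as the product side's energy less the reactant side's; everything here is at B3LYP-D3(BJ)/def2-SVP in the gas phase, the geometries and harmonic frequencies too; throughout this class two molecules become one; 298.15 K, every species an ideal gas at 1 atm; the entropy term means minus the temperature times the entropy of the product side less that of the reactant side, so lost entropy shows as a plus. This step's reaction energy is -20.9 kcal/mol in electronic energy and -5.2 kcal/mol in free energy: a correction of +15.7 kcal/mol. By itself the entropy term is +13.6 kcal/mol: of two molecules' translation and rotation only one molecule's is left in the product; zero-point energy and thermal enthalpy account for the other +2.1 kcal/mol of the correction. Over all 30,148 computed steps in which two molecules become one, whatever their class, none larger than 28 non-hydrogen atoms, the corrections have +18.1 kcal/mol as their median, and four in five of them lie from +16.0 kcal/mol to +19.8 kcal/mol; where no class is known, the rule by the count of molecules serves: add 18.1 kcal/mol to the electronic reaction energy and keep a margin of 2.1 kcal/mol. That count is mostly of cycloadditions, though, and a whole class of any kind can lie outside its margin, often at about 15 kcal/mol. For the 71 steps counted in this class alone the correction has a median of +15.3 kcal/mol and spans +14.6 kcal/mol to +16.4 kcal/mol in four cases of five; this step lies inside that range. The class's own rule puts the reaction energy in free energy of a further step of the class at its electronic reaction energy plus 15.3 kcal/mol, margin 1.1 kcal/mol, which is that range's greatest distance from the median and holds at least four in five of the counted corrections; what the margin covers is the correction's spread, not the error of a reaction energy. For this step the count of molecules alone leads to -2.8 kcal/mol, the calculation to -5.2 kcal/mol: a gap of 2.4 kcal/mol, outside the count's margin of 2.1 kcal/mol. The class's rule yields -20.9 kcal/mol plus 15.3 kcal/mol, that is -5.6 kcal/mol, and leaves 0.4 kcal/mol to the computed -5.2 kcal/mol: inside the class's margin of 1.1 kcal/mol; the nearer estimate is the class's.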